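`C[C@H]1[C@H](S(C)(=O)=O)[C@:5]2(C)[N:8]=[CH:4][C@H:2]1[N:9]=[N:6]2>>C[C@H]1[C@H](S(C)(=O)=O)[C:5](C)=[N:8][CH:4]=[CH:2]1.[N:9]#[N:6]`

`C[C@@H]1[C@@H](C=O)[C@@:5]2(C)[N:8]=[CH:4][C@@H:2]1[N:9]=[N:6]2>>C[C@@H]1[C@@H](C=O)[C:5](C)=[N:8][CH:4]=[CH:2]1.[N:9]#[N:6]`

Read from left to right, both reactions drawn here are of one class: each is a retro-Diels-Alder loss of dinitrogen from the bridged adduct of an azine and an alkene or allene.

The methylsulfonyl member and the formyl member share one skeleton: a bicycle whose bridgehead carbons C5 and C2 are linked by three bridges of two atoms each. One bridge is the azo unit N6-N9, a second is the imine unit N8-C4, and the third is a pair of saturated ring carbons. C5 bears a methyl group and C2 a hydrogen. Of the saturated pair, the carbon bonded to C2 carries a methyl group, and the carbon bonded to C5 carries the group that differs. In both reactions C5-N6 and N9-C2 break, and no bond forms between atoms that were apart. C5-N8 rises to a double bond, as does C2-C4; C4-N8 drops to a single bond, and N6-N9 becomes a triple bond. The changed group is methylsulfonyl in the methylsulfonyl member, attached through sulfur, and formyl in the formyl member, attached through its carbonyl carbon. It stands next to C5, on a carbon that keeps all its bonds. The products are dinitrogen, from N6 and N9, and a six-membered ring of C5, N8, C4, C2 and the two saturated carbons, which still carry their substituents.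

No structure is optimised anew in the solvent model: the geometries are the gas-phase ones; two barriers that lie 1.0 kcal/mol or less apart count as too close to call; the two barriers have the same kind of zero: the reactant at its lowest located minimum; electronic energy and the level B3LYP-D3(BJ)/def2-SVP apply to every barrier here.

The methylsulfonyl member's barrier stands at 6.1 kcal/mol and the formyl member's at 7.3 kcal/mol in the gas phase; between the two lies a gap of 1.2 kcal/mol, the methylsulfonyl member being the lower.

The barriers in a conductor-like polarizable continuum model of toluene are 7.0 kcal/mol for the methylsulfonyl member and 8.2 kcal/mol for the formyl member, a gap of 1.2 kcal/mol with the methylsulfonyl member as the lower.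

The change from the gas phase to the conductor-like model of toluene moves the methylsulfonyl member's barrier by +0.9 kcal/mol and the formyl member's by +0.9 kcal/mol; the gap, the formyl member's barrier less the methylsulfonyl member's, stays at +1.2 kcal/mol: unchanged to the tenth.

Taking the counted pairs of the class together, 416 pairs of 385 reactions, a gap moves by 0.1 kcal/mol in the median where a barrier moves by 1.0 kcal/mol (sizes alone), and by 0.2 kcal/mol or less in eight pairs of ten; taken over the 71 pairs whose gap is called in the gas phase: the same order in the conductor-like model of toluene in 58, the other order in none, too close to call in 13; this pair is among those counted.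

With a further pair of the class in view, the gap in the conductor-like model of toluene is estimated as the gap in the gas phase, plus or minus 0.2 kcal/mol in eight cases of ten; the barriers themselves move at least twice as far: 1.0 kcal/mol in the median against 0.1 kcal/mol; none of these numbers says how accurate the continuum model is.

With 0.0 kcal/mol, the move of this pair's gap lies within the allowance of 0.2 kcal/mol; the pair's order holds: the methylsulfonyl member has the lower barrier in the gas phase and in the conductor-like model of toluene.

How often such an estimate holds was counted on some computed cases of the class; for further cases it may hold less often.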